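The task is to trace the step `[N-:3]=[N+:6]=[O:8].CCOC[C:4]#[CH:9]>>CCOC[c:4]1[n:3][n:6][o:8][cH:9]1` along its path from the reactant end to the product end, and to state how high its barrier stands.

In `[N-:3]=[N+:6]=[O:8]` three atoms stand in a chain: N3 at one end carries the formal negative charge, N6 in the middle carries the formal positive charge, and O8 stands at the other end. N6 is joined to each of its two neighbours by a double bond. In `CCOC[C:4]#[CH:9]` C4 and C9 share the triple bond. C9 is the terminal carbon and carries one hydrogen. C4 carries the substituent, a methylene group joined to the oxygen of an ethoxy group, so the ether oxygen stands one carbon away from the reacting atoms.

The drawn product is `CCOC[c:4]1[n:3][n:6][o:8][cH:9]1`. Its ring holds five atoms. Read round the ring, the sequence runs C4, N3, N6, O8, C9 and back to C4. O8-C9 forms and N3-C4 forms, and these are the two new bonds. N3 thus ends up on the carbon with the substituent, and O8 on the carbon with the hydrogen. C9-C4 is drawn as a triple bond on the left and as a ring bond on the right.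

The step drawn here, read from left to right, is a 1,3-dipolar cycloaddition of nitrous oxide to an alkyne.

For the path itself, two conventions apply. Unless something else is named, barriers are counted from the complex of the two partners and given in electronic energy, in the gas phase, at B3LYP-D3(BJ)/def2-SVP. Further, by bond order is meant the Wiberg bond order in the IAO basis.

How wide are the gaps O8-C9 and N3-C4 at a point on the climb to the transition state? The point at 26% of the stretch of the path in which the bonds change has an electronic energy at B3LYP-D3(BJ)/def2-SVP in the gas phase of 24.9 kcal/mol above the complex of the two partners, with 2.19 Å for O8-C9 (bond order 0.22), 2.12 Å for N3-C4 (0.27).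

Where does the transition state lie? 34% of the stretch of the path in which the bonds change lies before the transition state.

How high does it stand? In the calculation the step has a barrier that comes to 25.7 kcal/mol in electronic energy above the complex of the two partners at B3LYP-D3(BJ)/def2-SVP in the gas phase. Beside it stands a barrier that comes to 30.1 kcal/mol in electronic energy above the complex of the two partners at ωB97M-V/def2-TZVP//B3LYP-D3(BJ)/def2-SVP in the gas phase.

How far have the two forming bonds come at the transition state? At the transition state the two forming bonds stand, on average, at 27% of their change in bond order; under 40% counts as early and over 60% as late, so it is early; the per cent of the stretch measures something else, the place on the way.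

The path has a single stage.

Beyond the transition state, the bonds to look at again are O8-C9 and N3-C4. The point at 100% of the stretch of the path in which the bonds change has an electronic energy at B3LYP-D3(BJ)/def2-SVP in the gas phase of 33.0 kcal/mol below the complex of the two partners, with 1.39 Å for O8-C9 (bond order 1.12), 1.41 Å for N3-C4 (1.19).

From the point at 100% of that stretch the energy has 8.9 kcal/mol yet to fall to the minimum at the product end of the path. The calculation gives a reaction energy that comes to -41.9 kcal/mol in electronic energy between the minima at the two ends of the path at B3LYP-D3(BJ)/def2-SVP in the gas phase.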